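How high is the barrier when `CCC(=O)[C:9]1=[CH:6][CH2:8][S:4](=O)(=O)[CH2:1][CH:2]=[CH:5]1>>CCC(=O)/[C:9]([CH:6]=[CH2:8])=[CH:5]/[CH:2]=[CH2:1].O=[S:4]=O` runs, and what does its transition state look like?

The forecaster's first thought on seeing these structures was that the sulfur atom would let go of both its carbons at once and leave as sulfur dioxide, while the six ring carbons would open into a conjugated triene. Before we follow that thought further, let us read the left side of the drawing atom by atom, as you should do with any new structure. The ring has seven members: S4, C1, C2, C5, C9, C6 and C8. S4 bears two oxygens and is bonded to C1 and C8. The ring holds two double bonds, C5-C2 and C6-C9, and a propanoyl group stands on C9. Now compare the right side. C8-S4 and C1-S4 break. C5-C2 and C6-C9 each drop to a single bond, while C2-C1, C9-C5 and C8-C6 each rise to a double bond.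

As drawn, from left to right, this step is a cheletropic loss of sulfur dioxide from a 2,7-dihydrothiepine 1,1-dioxide to a hexa-1,3,5-triene whose middle double bond is cis along the chain.

Back to the forecaster, who had only this drawing to go on. The forecaster reasoned that the height of the barrier would depend on how far the two carbon-sulfur bonds must stretch before the growing delocalization and the free sulfur dioxide pay back the cost. The forecaster reasoned that a seven-membered ring would be less favourable to keep intact than a five-membered one, and that the product would gain conjugation across three double bonds. It expected a barrier that heating could reach. The forecaster reasoned that the propanoyl group on C9 would draw electron density toward its carbonyl and polarize the ring. It expected the C6 side to release its carbon-sulfur bond a little more willingly, so C8-S4 should stand a little longer than C1-S4 at the transition state. The forecaster pictured both bonds stretched well beyond their normal length. It judged the transition state central, with the carbon skeleton still partly bent.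

Now let us turn to the calculation and take one question at a time, beginning with the saddle point itself. It carries a single imaginary frequency of 261i cm-1, and the path runs in one stage. C8-S4 makes up 38% of the stretching of the two breaking bonds in the imaginary mode, and C1-S4 makes up 62% of the stretching of the two breaking bonds in the imaginary mode.

Next, take the bond to C8. The optimised structures start from C8-S4 measuring 1.85 Å at the reactant end of the path and arrive at C8-S4 measuring 2.45 Å at the transition state. The forecast of 2.38 Å for C8-S4 was 0.07 Å too short, which counts as a hit.

Then take the bond to C1. Here the path runs from C1-S4 measuring 1.85 Å at the reactant end of the path to C1-S4 measuring 2.33 Å at the transition state. The forecast of 2.30 Å for C1-S4 was 0.03 Å too short, which counts as a hit.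

Distances alone leave open how far the bonding has come, so we need a second measure. For what comes next, bond orders are Wiberg bond orders in the IAO basis and charges are IAO charges, at B3LYP-D3(BJ)/def2-SVP. The saddle point shows C8-S4 with a bond order of 0.23 at the transition state and C1-S4 with a bond order of 0.29. Along the carbon chain it has C8-C6 with a bond order of 1.57, C9-C5 with a bond order of 1.44 and C2-C1 with a bond order of 1.48. The two bonds drawn double in the ring stand as C6-C9 with a bond order of 1.28 and C5-C2 with a bond order of 1.36.

Charges are worth reading in pairs, one atom at a time. For the sulfur, the path sets S4 with a charge of 1.91 e at the reactant end of the path beside S4 with a charge of 1.48 e at the transition state. At one ring end it sets C8 with a charge of -0.44 e at the reactant end of the path beside C8 with a charge of -0.31 e at the transition state. At the other ring end it sets C1 with a charge of -0.44 e at the reactant end of the path beside C1 with a charge of -0.32 e at the transition state.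

Now we can place the saddle point along the path. C8-S4 stands at 69% of its change in bond order, and C1-S4 stands at 60% of its change in bond order. The two breaking bonds have made 64% of their change in bond order on average. As to the look of the transition state, the blind forecast that the transition state would be central does not hold: the transition state is late.

Energy is the last thing to settle, and your question began with it. Energies are given in electronic energy at ωB97X-D/def2-TZVP//B3LYP-D3(BJ)/def2-SVP in the gas phase, unless something else is named, and a barrier is counted from the reactant at its lowest located minimum. For the whole step the calculation gives a 23.7 kcal/mol reaction energy in electronic energy between the separate, relaxed molecules of the two sides at ωB97X-D/def2-TZVP//B3LYP-D3(BJ)/def2-SVP in the gas phase. The climb itself comes out as a barrier of 36.8 kcal/mol in electronic energy above the reactant at its lowest located minimum at ωB97X-D/def2-TZVP//B3LYP-D3(BJ)/def2-SVP in the gas phase. The blind forecast of 28.0 kcal/mol for the barrier in electronic energy above the reactant at its lowest located minimum at ωB97X-D/def2-TZVP//B3LYP-D3(BJ)/def2-SVP in the gas phase was 8.8 kcal/mol too low.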